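`[Pd+:2](<-[OH:5][B-:1](O)(O)[c:6]1sccc1)(<-[P:3](c1ccccc1)(c1ccccc1)c1ccccc1)[c:4]1nc(N)c2ncc(n2n1)[C@@H]1O[C@@H]([C@H]([C@@]1(C)O)O)CO`

Two aryl groups are in play here: a thiophene ring held through C6 on B1, and a fused nitrogen heterocycle, carrying an amino group and a sugar ring, held through C4 on Pd2. Here is the step:

`[Pd+:2](<-[OH:5][B-:1](O)(O)[c:6]1sccc1)(<-[P:3](c1ccccc1)(c1ccccc1)c1ccccc1)[c:4]1nc(N)c2ncc(n2n1)[C@@H]1O[C@@H]([C@H]([C@@]1(C)O)O)CO>>[Pd:2](<-[OH:5][B:1](O)O)(<-[P:3](c1ccccc1)(c1ccccc1)c1ccccc1)([c:6]1sccc1)[c:4]1nc(c2ncc(n2n1)[C@@H]1O[C@@H]([C@H]([C@]1(O)C)O)CO)N`

The step is the transmetalation of an aryl boronate to palladium. The thiophene ring is the group on the move, while the fused heterocycle stays put on Pd2. Geometries and energies were taken from the neural network potential OrbMol v2. Pd2 carries triphenylphosphine through P3, and the hydroxyl oxygen O5 gives its electrons to Pd2 while also bonded to B1, the boron that carries two further hydroxyl groups. That makes O5 the link between the two metal-side partners. Pd2-C6 forms and C6-B1 breaks. In the end drawing, B1 keeps its three oxygens, O5 still sits on Pd2, and both aryl groups share the metal.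

The drawing leaves some things open. How far apart are C6 and Pd2 before the step begins? C6 already touches Pd2 at the start, though the drawing shows no bond between the two. Pd2-C6 is 2.10 Å in the transition structure, against 2.29 Å in the form it leaves and 2.04 Å in the form it reaches. What happens on the boron side? C6-B1 passes from 1.67 Å in the form it leaves to 1.99 Å at the saddle. B1-O5 passes from 1.55 Å in the form it leaves to 1.49 Å in the transition state and to 1.40 Å in the form it reaches. Does the bond to the fused heterocycle take part? Pd2-C4 is 1.96 Å in the form it leaves, 1.96 Å at the saddle point and 1.95 Å in the form it reaches.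

Which groups lie across from each other on the metal? Around Pd2, C6 faces P3 and O5 faces C4 in the transition structure. The angle P3-Pd2-C6 is 175° at the transition state and 178° in the form it reaches. At the saddle point the angle C6-Pd2-O5 comes to 77°; it is 68° in the form it leaves and 95° in the form it reaches.

The potential aims to copy ωB97M-V in def2-TZVPD. Now, what does the step cost? Numbers mean gas-phase electronic energy, measured from the starting minimum. The step climbs over a 5.9 kcal/mol barrier. One initial conformer stands behind the barrier. The second minimum sits 10.7 kcal/mol below the first, which leaves a return barrier of 16.6 kcal/mol. Only this one step of the cycle was calculated.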